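`Fc1c(F)c(F)c([CH:8]=[CH2:9])c(F)c1F.C[C:5](=[O:1])[O:6][OH:7]`

The alkene carbon C8 carries a pentafluorophenyl ring and one hydrogen, and its neighbour C9 is a methylene end. In the other partner, O7 is the outer oxygen of a peroxy group: it bears H7 and is bonded to O6. O6 in turn is bonded to C5, and C5 also carries a methyl group and the carbonyl oxygen O1. The step is drawn as `Fc1c(F)c(F)c([CH:8]=[CH2:9])c(F)c1F.C[C:5](=[O:1])[O:6][OH:7]>>Fc1c(F)c(F)c([C@H:8]2[CH2:9][O:7]2)c(F)c1F.C[C:5]([OH:1])=[O:6]`.

As drawn, from left to right, this step is an epoxidation of an alkene by a peracid (the Prilezhaev reaction).

As drawn, three bonds form, C9-O7, C8-O7 and H7-O1, and two break, O7-O6 and O7-H7.

The forecaster reasoned that five fluorines would make the ring strongly electron-withdrawing and the double bond electron-poor. It reasoned that this should slow an electrophilic oxygen transfer. The vinyl group was also expected to lack the alkyl donation that would speed such a transfer. Both effects were expected to push the barrier up. For the hydrogen, the forecaster pictured H7 bridging O7 and O1 at the transition state. It reasoned that O7-H7 would already be stretched there and that H7-O1 would form only on the descent, so the breaking should run ahead of the forming. The forecaster judged that the harder oxygen approach would leave the saddle point without a drastic shift. It concluded that the transition state would be central. The forecaster inferred that one transition state would serve the whole path, with the hydrogen shift completing on the descent, so the reaction should run in one stage.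

The calculation can now speak to each of these. Here the level is B3LYP-D3(BJ)/def2-SVP in the gas phase, energies are told in electronic energy and a barrier is measured from the complex of the two partners, save where something else is named. Charges are IAO charges and bond orders are Wiberg bond orders in the IAO basis.

Where does the transition state lie? The transition state is reached at 33% of the stretch of the path in which the bonds change. For the bonds around O7 at this saddle point, once 33% of the stretch of the path in which the bonds change lies behind, the electronic energy at B3LYP-D3(BJ)/def2-SVP in the gas phase has come to 22.5 kcal/mol above the complex of the two partners; C9-O7 measures 1.89 Å (bond order 0.42), C8-O7 measures 2.29 Å (0.21), H7-O1 measures 1.62 Å (0.16), O7-H7 measures 1.01 Å (0.71), O7-O6 measures 1.83 Å (0.51). The calculation offers two figures for the climb, a 31.9 kcal/mol barrier above the complex of the two partners, in electronic energy at ωB97M-V/def2-TZVP//B3LYP-D3(BJ)/def2-SVP in the gas phase and a 22.5 kcal/mol barrier above the complex of the two partners, in electronic energy at B3LYP-D3(BJ)/def2-SVP in the gas phase. The blind forecast of 18.0 kcal/mol for the barrier in electronic energy above the complex of the two partners at B3LYP-D3(BJ)/def2-SVP in the gas phase was 4.5 kcal/mol too low. On the position of the saddle point, the blind forecast that the transition state would be central does not hold: the several forming and breaking bonds have made 28% of their change in bond order at the transition state, on average: by that measure (under 40% early, over 60% late) it is early; where it lies on the way, in per cent of the stretch, is another measure.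

Do the bonds change together or one after the other? Along the path O7-H7 lags behind O7-O6. In the carbon-oxygen pair, along the path C8-O7 lags behind C9-O7. For the transfer of H7, O7-H7 is half changed at 77% of the stretch of the path in which the bonds change. Concerning the sequence at H7, the blind forecast that O7-H7 would change before H7-O1 along the path does not hold: along the path H7-O1 and O7-H7 change together.

For H7 and C8, the atoms to watch next, once 97% of the stretch of the path in which the bonds change lies behind, the electronic energy at B3LYP-D3(BJ)/def2-SVP in the gas phase has come to 21.5 kcal/mol below the complex of the two partners; C9-O7 measures 1.40 Å (bond order 0.96), C8-O7 measures 1.74 Å (0.75), H7-O1 measures 1.00 Å (0.70), O7-H7 measures 1.59 Å (0.15), O7-O6 measures 2.39 Å (0.02). From the point at 97% of that stretch the energy has 26.6 kcal/mol yet to fall to the minimum at the product end of the path. The calculation gives a reaction energy of -48.1 kcal/mol between the minima at the two ends of the path, in electronic energy at B3LYP-D3(BJ)/def2-SVP in the gas phase. The blind forecast that the path would run in one stage holds: the path has a single stage.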